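`C1CC12[CH:1]=[CH:7][CH:4]=[CH:2]2.c1coc(C[CH:9]=[O:5])n1`

Notes to self, drawing first. The hydrocarbon is a five-membered ring carrying a spiro cyclopropane. C1 and C2 are both bonded to the spiro carbon, and C1-C7 and C4-C2 are drawn double. In the partner, C9 is the aldehyde carbon, double-bonded to O5 and bearing a methylene group that leads to an oxazole ring.

The step as drawn: `C1CC12[CH:1]=[CH:7][CH:4]=[CH:2]2.c1coc(C[CH:9]=[O:5])n1>>c1coc(C[C@@H:9]2[C@@H:1]3C4(CC4)[C@@H:2]([CH:4]=[CH:7]3)[O:5]2)n1`

The step drawn here, read from left to right, is a hetero-Diels-Alder reaction of a diene with a heterodienophile.

Reading the two sides, C1-C9 and C2-O5 form. C1-C7 and C4-C2 drop to single bonds, C7-C4 rises to a double bond, and C9-O5 drops to a single bond. The transition state here is the exo one, with the reacting atoms in a ring of six atoms.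

From the structures alone, the aldehyde should be a weak dienophile toward a hydrocarbon diene. The forecaster reasoned that no strongly withdrawing group is conjugated to the carbonyl and that no Lewis acid is present. It thought the methylene would keep the oxazole from giving much electronic activation. The forecaster assumed that the ring locked in its reactive conformation would help. It also thought the spiro ring would mildly lower the barrier. For the overall energy, the forecaster reasoned that trading a carbon-oxygen pi bond and a carbon-carbon pi bond for two new single bonds should release energy. It expected the lost diene conjugation and the weaker new carbon-oxygen bond to temper that gain.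

Now the height of the climb. Here the level is ωB97M-V/def2-TZVP//B3LYP-D3(BJ)/def2-SVP in the gas phase, energies are told in electronic energy and a barrier is measured from the separated molecules, save where something else is named. The calculation gives a 20.8 kcal/mol barrier in electronic energy above the separated molecules at ωB97M-V/def2-TZVP//B3LYP-D3(BJ)/def2-SVP in the gas phase. The blind forecast of 24.0 kcal/mol for the barrier in electronic energy above the separated molecules at ωB97M-V/def2-TZVP//B3LYP-D3(BJ)/def2-SVP in the gas phase lies 3.2 kcal/mol over the calculated value.

Next, the kinds of energy for this same saddle point. Zero-point energy brings a 23.0 kcal/mol barrier in electronic energy with zero-point energy above the separated molecules at ωB97M-V/def2-TZVP//B3LYP-D3(BJ)/def2-SVP in the gas phase. Enthalpy comes in as a 22.1 kcal/mol barrier in enthalpy above the separated molecules at ωB97M-V/def2-TZVP//B3LYP-D3(BJ)/def2-SVP in the gas phase. Free energy appears as a 36.4 kcal/mol barrier in free energy (harmonic, 1 atm) above the separated molecules at ωB97M-V/def2-TZVP//B3LYP-D3(BJ)/def2-SVP in the gas phase. The low modes after Grimme give a 37.0 kcal/mol barrier in free energy (low modes after Grimme, 1 atm) above the separated molecules at ωB97M-V/def2-TZVP//B3LYP-D3(BJ)/def2-SVP in the gas phase.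

A free energy for dissolved molecules refers to a standard state, a fixed reference concentration of each species, in place of the fixed reference pressure used for a gas. On the molar footing, the harmonic treatment gives a 34.5 kcal/mol barrier in free energy (harmonic, 1 M) above the separated molecules at ωB97M-V/def2-TZVP//B3LYP-D3(BJ)/def2-SVP in the gas phase. The Grimme treatment gives a 35.1 kcal/mol barrier in free energy (low modes after Grimme, 1 M) above the separated molecules at ωB97M-V/def2-TZVP//B3LYP-D3(BJ)/def2-SVP in the gas phase.

Then the levels, geometries untouched. Keeping the structures of the saddle point and of the minima on both sides as B3LYP-D3(BJ)/def2-SVP gave them, the barrier in electronic energy above the separated molecules in the gas phase is 17.0 kcal/mol at B3LYP-D3(BJ)/def2-SVP, 25.5 kcal/mol at B3LYP/6-31G(d), 22.6 kcal/mol at ωB97X-D/def2-TZVP and 20.8 kcal/mol at ωB97M-V/def2-TZVP. Two of those gaps, spelled out against the level of the geometries, come next. With B3LYP-D3(BJ)/def2-SVP as the reference, B3LYP/6-31G(d)//B3LYP-D3(BJ)/def2-SVP gives a barrier, counted from the separated molecules, that is 8.5 kcal/mol higher, in electronic energy in the gas phase. With B3LYP-D3(BJ)/def2-SVP as the reference, ωB97X-D/def2-TZVP//B3LYP-D3(BJ)/def2-SVP gives a barrier, counted from the separated molecules, that is 5.6 kcal/mol higher, in electronic energy in the gas phase.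

Continuum solvent comes last. The barrier, counted from the separated molecules, rises by 1.4 kcal/mol on the way from the gas phase into a conductor-like polarizable continuum model of toluene, at B3LYP-D3(BJ)/def2-SVP, in electronic energy. The barrier, counted from the separated molecules, rises by 2.3 kcal/mol on the way from the gas phase into the SMD (solvation model based on density) continuum model of toluene, at B3LYP-D3(BJ)/def2-SVP, in electronic energy. The barrier, counted from the separated molecules, rises by 2.6 kcal/mol on the way from the gas phase into a conductor-like polarizable continuum model of acetonitrile, at B3LYP-D3(BJ)/def2-SVP, in electronic energy. The barrier, counted from the separated molecules, rises by 3.8 kcal/mol on the way from the gas phase into the SMD (solvation model based on density) continuum model of acetonitrile, at B3LYP-D3(BJ)/def2-SVP, in electronic energy.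

Last, where the step leads. The step has a reaction energy that comes to -10.3 kcal/mol in electronic energy between the separate, relaxed molecules of the two sides at ωB97M-V/def2-TZVP//B3LYP-D3(BJ)/def2-SVP in the gas phase. The blind forecast of -14.0 kcal/mol for the reaction energy in electronic energy between the separate, relaxed molecules of the two sides at ωB97M-V/def2-TZVP//B3LYP-D3(BJ)/def2-SVP in the gas phase lies 3.7 kcal/mol under the calculated value. The path has a reaction energy that comes to -3.0 kcal/mol in electronic energy between the minima at the two ends of the path at ωB97M-V/def2-TZVP//B3LYP-D3(BJ)/def2-SVP in the gas phase. The same path shows a reaction energy that comes to 1.2 kcal/mol in electronic energy between the minima at the two ends of the path at B3LYP-D3(BJ)/def2-SVP in the gas phase.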